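On seeing `N[C:5](=O)[CH:1](O)[C-:7]=[NH2+:2]`, the forecaster thought of a shift of the carboxamide group from one carbon to its neighbour. As drawn, the carboxamide carbon C5 sits on C1, and C1 also carries a hydroxyl group and a hydrogen. Next to C1 comes C7, drawn with a negative formal charge and doubly bonded to N2, which has the positive one. In the product `N[C:5](=O)/[C:7]([NH2:2])=[CH:1]\O` the group stands on C7. So C5-C1 breaks and C5-C7 forms, C7-C1 rises to a double bond, and C7-N2 drops to a single bond. C1, C5 and C7 are the three atoms of the ring at the crossing.

The forecaster pictured C7 as a carbene centre supported by its neighbouring nitrogen. It reasoned that this carbon would be nucleophilic enough to reach for C5 while C1 still held it. The forecaster argued that an acyl-type carbon should migrate easily, since its carbonyl could take up electron density from the receiving centre in a bridged triangle. The forecaster judged the product to be a conjugated alkene with hydroxyl and amino groups pushing toward the carboxamide (mistakenly for the amino group, which sits on C7 and pushes toward C1 instead), so it expected a large driving force. From the driving force, and from nitrogen support that it thought would be partly kept at the crossing, the forecaster concluded that the climb should be an easy one. The same driving force should, in the forecaster's view, push the saddle point toward the reactant side. The breaking bond was expected to be only partly stretched there, and the forming bond was expected to be still long.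

Now the calculation, geometry to begin with. At the start it gives C5-C1 at 1.55 Å at the reactant end of the path. The triangle at the saddle point shows lengths of 1.97 Å for C5-C7 and 1.92 Å for C5-C1 at the transition state. The new bond ends up with C5-C7 at 1.47 Å at the product end of the path. The mode that carries the group across has a single imaginary frequency of 568i cm-1, and the path runs in one stage.

For how far the bonds have changed, a convention is needed: by bond order is meant the Wiberg bond order in the IAO basis, by charge the IAO charge, at B3LYP-D3(BJ)/def2-SVP. The calculation gives a bond order of 0.38 for C5-C7 at the transition state and a bond order of 0.44 for C5-C1. The two flanking bonds come out with a bond order of 1.31 for C7-N2 and a bond order of 1.29 for C7-C1. As a single figure for the migration, on average the two forming and breaking bonds stand at 44% of their change in bond order. The calculation also gives a synchronicity of 0.82 at the transition state.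

The charges on the receiving carbon are worth noting for myself: the calculation gives C7 with a charge of -0.15 e at the reactant end of the path and then C7 with a charge of -0.19 e at the transition state.

Then the energies, again with a convention to fix: energies are given in electronic energy at ωB97M-V/def2-TZVP//B3LYP-D3(BJ)/def2-SVP in the gas phase, unless something else is named, and a barrier is counted from the minimum at the reactant end of the path. The calculation gives a reaction energy of -44.3 kcal/mol in electronic energy between the minima at the two ends of the path at ωB97M-V/def2-TZVP//B3LYP-D3(BJ)/def2-SVP in the gas phase. For the climb it gives a barrier of 25.5 kcal/mol in electronic energy above the minimum at the reactant end of the path at ωB97M-V/def2-TZVP//B3LYP-D3(BJ)/def2-SVP in the gas phase.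

Verdicts, item by item. On the forming bond: the blind forecast of 2.10 Å for C5-C7 at the transition state came out 0.13 Å too long, which counts as a hit. On the breaking bond: the forecast of 1.80 Å for C5-C1 came out 0.12 Å too short, which counts as a hit. On where the saddle point lies along the path: the blind forecast that the transition state would be early does not hold: the saddle point is central. On the height of the climb: the blind forecast of 14.0 kcal/mol for the barrier in electronic energy above the minimum at the reactant end of the path at ωB97M-V/def2-TZVP//B3LYP-D3(BJ)/def2-SVP in the gas phase came out 11.5 kcal/mol too low.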